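`C[C@@H:4]1[C:8](=O)[CH:2]=[C:7]1c1c(F)c(F)c(F)c(F)c1F>>C/[CH:4]=[C:7](/c1c(F)c(F)c(F)c(F)c1F)[CH:2]=[C:8]=O`

`C[C@@H:4]1[C:8](=O)[CH:2]=[C:7]1c1cccc(C(F)(F)F)c1>>C/[CH:4]=[C:7](/c1cccc(C(F)(F)F)c1)[CH:2]=[C:8]=O`

As drawn, from left to right, either reaction is an electrocyclic ring opening of a cyclobutenone to a vinylketene.

Only the group on C7 differs: the pentafluorophenyl member carries a pentafluorophenyl ring there, the 3-(trifluoromethyl)phenyl member a phenyl ring bearing a trifluoromethyl group. Everything else in the two drawings is identical, so one description covers both. Note to self on the groups: in the pentafluorophenyl member, all five free ring positions hold fluorine; in the 3-(trifluoromethyl)phenyl member, the trifluoromethyl group stands two ring bonds from the carbon attached to C7, and the other free ring positions hold hydrogen.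

Each reactant is a four-membered ring, a cyclobutenone. Walking round it: C4 is a stereocentre carrying a methyl group and a hydrogen; C8 is the ketone carbon; C2 carries one hydrogen; C7 is double-bonded to C2 and closes the ring back to C4.

C8-C4 breaks, and that opens the ring. No bond forms between atoms that were apart. C7-C4 rises to a double bond, C2-C7 drops to a single bond, and C8-C2 rises to a double bond.

The varied group sits next to C4, one end of the breaking bond: its own carbon, C7, gains and loses no bond as drawn, but both of its ring bonds change order.

Each product is an open-chain vinylketene: the methyl group on C4, C4 double-bonded to C7, C7 carrying the varied group and joined to C2, and C2 double-bonded to C8, the ketene carbon that keeps its oxygen.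

Both levels use one set of geometries, optimised at B3LYP-D3(BJ)/def2-SVP; the zero of both barriers is the reactant at its lowest located minimum; the kind of energy and the medium stay the same throughout: electronic energy, in the gas phase; two barriers that lie 1.0 kcal/mol or less apart count as too close to call.

For the pentafluorophenyl member the barrier at B3LYP-D3(BJ)/def2-SVP is 30.7 kcal/mol, for the 3-(trifluoromethyl)phenyl member it is 28.4 kcal/mol; the 3-(trifluoromethyl)phenyl member's is the lower by 2.3 kcal/mol.

At ωB97M-V/def2-TZVP, the pentafluorophenyl member has a barrier of 33.7 kcal/mol and the 3-(trifluoromethyl)phenyl member one of 31.2 kcal/mol, a gap of 2.5 kcal/mol with the 3-(trifluoromethyl)phenyl member as the lower.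

Going from B3LYP-D3(BJ)/def2-SVP to ωB97M-V/def2-TZVP, the barrier of the pentafluorophenyl member moves by +3.0 kcal/mol, that of the 3-(trifluoromethyl)phenyl member by +2.8 kcal/mol: the gap (the 3-(trifluoromethyl)phenyl member's barrier less the pentafluorophenyl member's) goes from -2.3 kcal/mol to -2.5 kcal/mol and so moves by 0.2 kcal/mol.

Among 350 counted pairs that 307 reactions of the class form, a gap moves by 0.5 kcal/mol in the median where a barrier moves by 3.1 kcal/mol (sizes alone), and by 0.9 kcal/mol or less in eight pairs of ten; where the gap is called at B3LYP-D3(BJ)/def2-SVP, in 237 pairs, the order holds at ωB97M-V/def2-TZVP in 192, turns in none and is too close to call in 45; this pair is among those counted.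

When a further pair of the class is taken up, the gap at ωB97M-V/def2-TZVP is estimated as the gap at B3LYP-D3(BJ)/def2-SVP, plus or minus 0.9 kcal/mol in eight cases of ten; a single barrier is another matter: its median move, 3.1 kcal/mol, is at least twice the gap's, 0.5 kcal/mol; these numbers leave aside how near either level comes to the truth.

Here the gap moves by 0.2 kcal/mol, which is within the allowance of 0.9 kcal/mol; the 3-(trifluoromethyl)phenyl member has the lower barrier at B3LYP-D3(BJ)/def2-SVP and at ωB97M-V/def2-TZVP alike: the order holds.

How often such an estimate holds was counted on some computed cases of the class; for further cases it may hold less often.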